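What do the drawn structures show before any energy is asked for? In `Cl[C:9]1=[CH:3]C[CH:4]=[CH:5]1` a five-membered ring holds the diene carbons C3, C9, C5 and C4, and chlorine sits on C9, next to the terminus C3. In `NC(=O)[CH:2]=[CH2:6]` the amide group sits on C2, while C6 is a bare methylene end. The product is `NC(=O)[C@@H:2]1[C@@H:3]2C[C@@H:4]([CH:5]=[C:9]2Cl)[CH2:6]1`. C3-C2 forms and C4-C6 forms. C9-C5 rises to a double bond, while C3-C9, C5-C4 and C2-C6 each drop to a single bond. The reacting atoms make a ring of six at the saddle point, which is exo, with the amide carbonyl group s-cis to the reacting double bond C2-C6.

How high should the climb be? The forecaster reasoned that the ring locks the diene in its reactive shape, so that no conformational price would be paid there. It reasoned that the amide group pulls electron density from the alkene and that this should bring the barrier down. The chlorine was expected to perturb the diene without blocking either terminus. For the reaction energy, the forecaster argued that two new sigma bonds replace two pi bonds, so the step should release much energy.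

A number needs its convention: what follows is electronic energy at ωB97M-V/def2-TZVP on geometries from B3LYP-D3(BJ)/def2-SVP in the gas phase wherever nothing else is named, with each barrier counted from the separated molecules. The saddle point then stands at a barrier in electronic energy above the separated molecules at ωB97M-V/def2-TZVP//B3LYP-D3(BJ)/def2-SVP in the gas phase that comes to 12.5 kcal/mol. On the height of the climb, the blind forecast of 17.0 kcal/mol for the barrier in electronic energy above the separated molecules at ωB97M-V/def2-TZVP//B3LYP-D3(BJ)/def2-SVP in the gas phase lies 4.5 kcal/mol over the calculated value. Across the whole step the computed structures yield a reaction energy of -32.1 kcal/mol in electronic energy between the separate, relaxed molecules of the two sides at ωB97M-V/def2-TZVP//B3LYP-D3(BJ)/def2-SVP in the gas phase. The blind forecast of -34.0 kcal/mol for the reaction energy in electronic energy between the separate, relaxed molecules of the two sides at ωB97M-V/def2-TZVP//B3LYP-D3(BJ)/def2-SVP in the gas phase lies 1.9 kcal/mol under the calculated value and counts as a hit.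

Which kind of energy is meant? With zero-point energy, going from electronic energy to electronic energy with zero-point energy at B3LYP-D3(BJ)/def2-SVP in the gas phase raises the barrier, counted from the separated molecules, by 2.2 kcal/mol. For enthalpy, going from electronic energy to enthalpy at B3LYP-D3(BJ)/def2-SVP in the gas phase raises the barrier, counted from the separated molecules, by 1.3 kcal/mol. The free energy of activation is the free energy of the saddle point minus that of the chosen starting point, thermal and entropic terms included. The calculation gives a barrier in free energy (harmonic, 1 atm) above the separated molecules at ωB97M-V/def2-TZVP//B3LYP-D3(BJ)/def2-SVP in the gas phase that comes to 28.1 kcal/mol. Treating the low modes after Grimme leads to a barrier in free energy (low modes after Grimme, 1 atm) above the separated molecules at ωB97M-V/def2-TZVP//B3LYP-D3(BJ)/def2-SVP in the gas phase that comes to 28.5 kcal/mol. Changing the standard state leaves a barrier in free energy (harmonic, 1 M) above the separated molecules at ωB97M-V/def2-TZVP//B3LYP-D3(BJ)/def2-SVP in the gas phase that comes to 26.2 kcal/mol.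

From where is the count taken? The two partners form a complex, and from it one finds a barrier in electronic energy above the complex of the two partners at ωB97M-V/def2-TZVP//B3LYP-D3(BJ)/def2-SVP in the gas phase that comes to 19.0 kcal/mol. The same zero yields a barrier in free energy (harmonic, 1 atm) above the complex of the two partners at ωB97M-V/def2-TZVP//B3LYP-D3(BJ)/def2-SVP in the gas phase that comes to 22.6 kcal/mol. As to the distance between the two zeros, counted from the complex of the two partners the barrier in electronic energy at B3LYP-D3(BJ)/def2-SVP in the gas phase is 9.1 kcal/mol higher than counted from the separated molecules. One caution: in a basis of this size each partner borrows the other's basis functions once the two are close, which lowers the complex and the transition state by a few kcal/mol against the separated molecules (basis-set superposition).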